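`C[C@H]1Cc2nc(N[C@H]3CC[C@H](C)CC3)ncc2[C:3](=[O:4])C1.[IrH+:6]<-1<-2<-3<-45(<-[c-]6(C)[c]1([c]2(C)[c]4([c]63C)C)C)<-[NH2:7]CC[N:5]5S(=O)(C)=O`

The organic partner is a ketone in which C3 carries O4 and sits in a six-membered carbon ring fused to a pyrimidine; a methyl group lies on that carbon ring, and the amino group on the pyrimidine bears a methylcyclohexyl ring. In the drawing this partner holds no bond to iridium, and its reacting site is the carbonyl unit C3-O4. The step reads: `C[C@H]1Cc2nc(N[C@H]3CC[C@H](C)CC3)ncc2[C:3](=[O:4])C1.[IrH+:6]<-1<-2<-3<-45(<-[c-]6(C)[c]1([c]2(C)[c]4([c]63C)C)C)<-[NH2:7]CC[N:5]5S(=O)(C)=O>>C[C@H]1Cc2nc(N[C@H]3CC[C@H](C)CC3)ncc2[C@@H:3]([OH:4])C1.[Ir+:6]1<-2<-3<-4<-5(<-[c-]6(C)[c]2(C)[c]3(C)[c]5([c]46C)C)[NH:7]CC[N:5]1S(C)(=O)=O`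

A neural network potential named OrbMol v2 provided energies and structures. On the metal side, H6 sits directly on Ir6 and H7 sits on N7, the amine nitrogen of the chelate; a carbon chain joins N7 to N5, closing a five-membered ring with Ir6. In the starting complex Ir6 holds pentamethylcyclopentadienyl and a mesylated ethylenediamine. The charges drawn on the metal and on its ring cancel, and the complex is neutral. The step is a transfer of two hydrogens, one from iridium and one from nitrogen, to a carbonyl group. By the drawing, C3-H6 and O4-H7 form, and Ir6-H6 and N7-H7 break.

Do the partners stay apart or travel as a unit? The two molecules make up one complex at the start and at the end. How do they lie against each other? In the arrangement computed, the aromatic ring on C3 points away from the ring ligand of Ir6. How far has each hydrogen travelled at the saddle point? The hydride still bridges metal and carbon at the saddle point, nearer to carbon, while the proton is on the move. Ir6-H6 goes from 1.60 Å before the step to 1.88 Å at the saddle point, and C3-H6 is 1.27 Å in the transition state and 1.10 Å after the step. N7-H7 is 1.02 Å before the step and 1.21 Å at the saddle point, and O4-H7 is 0.97 Å after the step. The saddle-point length of O4-H7 is left out, as the method fixes it less well. The hydrogens pass between their partners at these angles: the angle Ir6-H6-C3 measures 151° at the saddle, and at the saddle point the angle N7-H7-O4 comes to 167°. The carbonyl unit and the chelate follow along. O4-C3 stands at 1.32 Å at the saddle point, against 1.22 Å before the step and 1.42 Å after the step. At the saddle point Ir6-N7 stands at 2.09 Å; it is 2.15 Å before the step and 1.94 Å after the step, and Ir6-N5 passes from 2.10 Å before the step to 2.09 Å at the saddle point and to 2.04 Å after the step.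

What does the climb cost, and where does the path end? OrbMol v2 approximates ωB97M-V/def2-TZVPD; a small network taught at this level on similar steps corrected the electronic energies. Zero-point energy is missing from the electronic energies, and a hydrogen moves in this step. Counting starts at the first minimum, in gas-phase electronic energy. The path passes through a saddle point 30.8 kcal/mol above the start. Only one starting conformer and arrangement of the partners was followed. Counted from the start, the final form is 14.2 kcal/mol higher.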